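In `C[CH:5]1[NH:3][C:8]1(C)[C:4](O)=[O:6]>>C/[CH:5]=[N:3]/[C:8](C)=[C:4](O)[OH:6]`, six atoms form the ring in which the bonds change at the saddle point: N3, H3, O6, C4, C8 and C5. What can be read off the structures? The reactant has a three-membered ring of C5, N3 and C8. C5 bears a methyl group; C8 bears a methyl group and the acid carbon C4, whose carbonyl oxygen is O6. H3 is the hydrogen on N3. In the product, the former H3 is bonded to O6 and the three-membered ring is gone. So C8-C5 breaks, N3-H3 breaks and O6-H3 forms. C5-N3 rises to a double bond, C4-C8 rises to a double bond, and C4-O6 drops to a single bond.

What has to be known next? How high is the saddle point above the reactant end of the path, what separates the two ends, and how far does each number depend on the level of theory? A number means nothing until its level is named. The saddle point and the minima on both sides were optimised at B3LYP-D3(BJ)/def2-SVP in gas phase, and every other level here is a single point on those geometries. Unless something else is named, an energy here is an electronic energy at B3LYP-D3(BJ)/def2-SVP in the gas phase, and a barrier is counted from the minimum at the reactant end of the path.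

How high is the climb, then? The step has a barrier in electronic energy above the minimum at the reactant end of the path at B3LYP-D3(BJ)/def2-SVP in the gas phase that comes to 63.7 kcal/mol. And what separates the two ends? The calculation finds a 4.4 kcal/mol reaction energy in electronic energy between the minima at the two ends of the path at B3LYP-D3(BJ)/def2-SVP in the gas phase.

A sceptic asks next what another level makes of the same structures, as a single point. The first such calculation brings a barrier in electronic energy above the minimum at the reactant end of the path at B3LYP/def2-SVP//B3LYP-D3(BJ)/def2-SVP in the gas phase that comes to 63.3 kcal/mol. For the two ends it brings a 3.6 kcal/mol reaction energy in electronic energy between the minima at the two ends of the path at B3LYP/def2-SVP//B3LYP-D3(BJ)/def2-SVP in the gas phase. How far does that barrier stand from the one at the level of the geometries? Set against B3LYP-D3(BJ)/def2-SVP, B3LYP/def2-SVP//B3LYP-D3(BJ)/def2-SVP moves the barrier, counted from the minimum at the reactant end of the path, by 0.4 kcal/mol, which counts as about the same, both in electronic energy in the gas phase.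

One level remains to be asked, again as a single point. Here the step has a barrier in electronic energy above the minimum at the reactant end of the path at M06-2X/def2-TZVP//B3LYP-D3(BJ)/def2-SVP in the gas phase that comes to 67.4 kcal/mol. The two ends stand at a 9.6 kcal/mol reaction energy in electronic energy between the minima at the two ends of the path at M06-2X/def2-TZVP//B3LYP-D3(BJ)/def2-SVP in the gas phase. And the distance from the level of the geometries? Set against B3LYP-D3(BJ)/def2-SVP, M06-2X/def2-TZVP//B3LYP-D3(BJ)/def2-SVP raises the barrier, counted from the minimum at the reactant end of the path, by 3.7 kcal/mol, both in electronic energy in the gas phase.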